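What happens, bond by bond, when `Clc1cccc([C:6]#[C:5][CH2:4][O:1][CH:3]=[CH2:7])c1>>Clc1cccc([C:6]([CH2:7][CH:3]=[O:1])=[C:5]=[CH2:4])c1` runs from left to right?

The bonds change in a ring of six reacting atoms at the saddle point: C7, C3, O1, C4, C5 and C6. As drawn, from left to right, this step is a propargyl Claisen-type [3,3]-sigmatropic rearrangement to an allene.

Take the reactant, `[CH2:7]=[CH:3][O:1][CH2:4][C:5]#[C:6]c1cccc(Cl)c1`. It is an ether with two different carbon arms on O1. One arm is a vinyl group: C3 bears one hydrogen and is double-bonded to C7, a terminal methylene end with two hydrogens. The other arm is a propargyl unit: C4 is a methylene carbon with two hydrogens, joined by a single bond to C5, and C5 is triple-bonded to C6. C5 carries nothing beyond its two chain neighbours. C6 carries a meta-chlorophenyl group, with the chlorine on the benzene ring meta to the ring carbon attached to C6. Read along the chain, the atoms run C7, C3, O1, C4, C5, C6, so the two ends of the chain are C7 and C6.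

One bond forms and one breaks. The new bond C7-C6 joins those two ends, and O1-C4 breaks. Four bonds change their order: C3-O1 rises to a double bond, C7-C3 drops to a single bond, C4-C5 rises to a double bond, and C5-C6 drops from a triple to a double bond.

The product, `[CH2:4]=[C:5]=[C:6]([CH2:7][CH:3]=[O:1])c1cccc(Cl)c1`, holds an aldehyde and an allene. O1 is now the aldehyde oxygen on C3, which keeps its hydrogen. C7, still with two hydrogens, is a methylene link between C3 and C6. The allene runs from C6, which keeps the meta-chlorophenyl group, through C5 to C4, now a terminal methylene end.

B3LYP-D3(BJ)/def2-SVP, gas phase, for energies, geometries and harmonic frequencies alike; in this class one molecule passes through the saddle point, and both barriers count from the reactant at its lowest located minimum. The energy that vibrations keep at absolute zero, the zero-point energy, differs between starting point and saddle point: that difference is added. This reaction's barrier: 29.5 kcal/mol in electronic energy, 27.5 kcal/mol with zero-point energy; the correction is -2.0 kcal/mol. Over 177 counted reactions of the class: a median of -1.8 kcal/mol, -2.0 kcal/mol to -1.1 kcal/mol for four in five. Among these reactions a correction of -1.8 kcal/mol brought the electronic barrier to the one with zero-point energy, within a margin of 0.7 kcal/mol, in at least four cases in five. Here: 27.7 kcal/mol with the median correction, 27.5 kcal/mol by the calculation: 0.2 kcal/mol apart, inside the margin.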